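`C/[N:6]=[N+:3](\C)[N-:5]C.FC(F)(F)[C:4]#[CH:1]>>C[N:6]1[N:3](C)[N:5](C)[C:4](C(F)(F)F)=[CH:1]1`

`C/[N:6]=[N+:3](\C)[N-:5]C.c1cc([C:4]#[CH:1])co1>>C[N:6]1[N:3](C)[N:5](C)[C:4](c2ccoc2)=[CH:1]1`

The two reactions shown share their class: either one, taken from left to right as drawn, is a 1,3-dipolar cycloaddition of an azimine to an alkyne.

One change separates the two: the trifluoromethyl member has a trifluoromethyl group where the 3-furyl member has a 3-furyl group, and everything else in the two drawings is identical. On the left-hand side of each stand two separate molecules. One is the same azimine in both, a chain of three nitrogens, N6, N3 and N5, each carrying a methyl group, with a formal plus charge on N3 and a formal minus charge on N5. The other is a terminal alkyne: C1 carries the hydrogen, C4 carries the varied group. On the right-hand side stands one neutral molecule, built on a five-membered ring of N6, N3, N5, C4 and C1. Two bonds form, N6-C1 and N5-C4, and these close the ring. N6-N3 drops to a single bond, and C1-C4, triple on the left-hand side, is a double bond on the right-hand side. The formal charges are gone. The varied group is bonded to C4 on both sides, so it sits directly on an atom whose bonds change: the alkyne carbon on the left-hand side, the ring carbon bonded to N5 on the right-hand side.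

Only the level changes; the reaction energies stay electronic and in the gas phase; lower means more negative or less positive, and a lower member is named only where the two differ by more than 1.0 kcal/mol; both reaction energies are defined alike: the difference between the separate, relaxed molecules of the two sides, with the left-hand side subtracted; structures are not part of the comparison: reactants and products are those optimised at B3LYP-D3(BJ)/def2-SVP for both levels.

At B3LYP-D3(BJ)/def2-SVP the reaction energy of the trifluoromethyl member is -61.2 kcal/mol and that of the 3-furyl member -54.7 kcal/mol, so that the trifluoromethyl member lies 6.5 kcal/mol lower.

The reaction energies at ωB97M-V/def2-TZVP are -60.1 kcal/mol (the trifluoromethyl member) and -54.5 kcal/mol (the 3-furyl member); the difference comes to 5.6 kcal/mol, and the lower value belongs to the trifluoromethyl member.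

Subtracting the trifluoromethyl member's reaction energy from the 3-furyl member's gives the energy of a formal exchange: the 3-furyl member's reaction forwards, the trifluoromethyl member's backwards.

The trifluoromethyl member's reaction energy shifts by +1.1 kcal/mol between B3LYP-D3(BJ)/def2-SVP and ωB97M-V/def2-TZVP; the 3-furyl member's shifts by +0.2 kcal/mol; the difference between the two changes by 0.9 kcal/mol, from +6.5 kcal/mol to +5.6 kcal/mol.

The count for this class covers 570 pairs built from 377 reactions: this change of level shifts a reaction energy by 1.6 kcal/mol and the difference within a pair by 1.1 kcal/mol, median sizes; in eight pairs out of ten the difference changes by at most 2.0 kcal/mol; ranking is possible at B3LYP-D3(BJ)/def2-SVP for 447 pairs: at ωB97M-V/def2-TZVP the ranking comes out the same in 417, opposite in 1, too close to call in 29; this pair is part of that count.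

On a further pair from this class, carry the difference at B3LYP-D3(BJ)/def2-SVP over unchanged; eight times out of ten the difference at ωB97M-V/def2-TZVP lies within 2.0 kcal/mol of that; in 417 of the 447 ranked pairs the lower member stays the same; single reaction energies are shifted more, but less than twice as much: 1.6 kcal/mol against 1.1 kcal/mol in the median; agreement between the two settings is counted; the accuracy of either level is a separate matter.

Carried over unchanged, this pair's difference would be off by 0.9 kcal/mol, within the 2.0 kcal/mol allowed; at B3LYP-D3(BJ)/def2-SVP as at ωB97M-V/def2-TZVP, the lower reaction energy belongs to the trifluoromethyl member.

How often such an estimate holds was counted on some computed cases of the class; for further cases it may hold less often.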